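What has to be made and what has to be broken in `C[S@@:7]([CH2:1][C:8](c1ncco1)=[CH2:2])=[O:4]>>C[S:7][O:4][CH2:2][C:8](c1ncco1)=[CH2:1]`, and what does each labelled atom carry?

C2-O4 has to be made, and C1-S7 has to be broken. The step drawn here, read from left to right, is a [2,3]-sigmatropic rearrangement of an allylic sulfoxide or selenoxide (the Mislow-Evans type). Let us go through the drawing atom by atom. The reactant, on the left, is a sulfoxide: S7 carries a methyl group, a double bond to O4 and the methylene carbon C1, and it is drawn as a stereocentre. C1 is joined to C8, and C8 carries the terminal methylene carbon C2 through a double bond. C8 also bears an oxazole ring, attached through the ring carbon that stands between the ring nitrogen and the ring oxygen. The product, on the right, is a sulfenate ester in which O4 links S7 to C2, and its sulfur is drawn with no stereo mark. S7-O4 drops to a single bond, C2-C8 drops to a single bond, and C8-C1 rises to a double bond, with C1 as the new terminal methylene carbon. At the saddle point the reacting atoms form a ring of five atoms.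

The structures are the gas-phase ones throughout, and a solvent model is laid on them in single-point calculations; barriers are told in electronic energy, at B3LYP-D3(BJ)/def2-SVP; barriers are heights above the reactant at its lowest located minimum. In the gas phase this step's barrier is 16.3 kcal/mol; in a conductor-like polarizable continuum model of acetonitrile it is 17.3 kcal/mol: the change of medium shifts the barrier by +1.0 kcal/mol. Looking at all 157 counted steps of this class, the barrier shifts by a median of +2.8 kcal/mol, in eight of ten steps by +1.9 kcal/mol to +3.4 kcal/mol; this step belongs to those counted and lies below that span. For a further step that belongs to this class, its barrier in the gas phase plus 2.8 kcal/mol stands for the one in the conductor-like model of acetonitrile; the margin on that is 0.9 kcal/mol, the span's greatest distance from the median; the margin speaks of the shift alone and leaves open whether the continuum model is right. Taking this step as the case, 16.3 kcal/mol plus 2.8 kcal/mol is 19.1 kcal/mol, and the calculation in the conductor-like model of acetonitrile has 17.3 kcal/mol, so that 1.8 kcal/mol lies between the two, outside the margin; with nothing added the gap would be 1.0 kcal/mol: on this step the rule does worse than leaving the barrier as it is. This step's gas-phase barrier is better taken from ωB97M-V/def2-TZVP, which on the same geometries gives 27.7 kcal/mol.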